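Which bonds have to be made and broken in `N#C[C:9]1=[C:5](Br)[C@H:6]2O[C@@H:3]1[CH:2]=[CH:8]2>>N#C[C:9]#[C:5]Br.o1[cH:6][cH:8][cH:2][cH:3]1`? C6-C5 breaks. C3-C9 breaks. I find no new link between atoms that were apart, so this is a fragmentation into two molecules.

As drawn, from left to right, this step is a retro-Diels-Alder loss of an alkyne from a 7-oxanorbornadiene to a furan.

Now I read the structures. The oxygen bridges C6 and C3. C5 carries the bromine and C9 carries the cyano group. Those two carbons leave as the alkyne, and C9-C5 is drawn double on the left and triple on the right. The five-membered ring through the oxygen, C6, C8, C2 and C3 stays and becomes the furan. Inside it, C8-C2 drops to a single bond. C6-C8 rises to a double bond, and so does C2-C3.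

I settle the structures now. The saddle point and the minima on both sides were optimised at B3LYP-D3(BJ)/def2-SVP. Every other level here is a single point on those geometries. How high is the barrier at the geometry's own level? What do PBE0-D3(BJ)/def2-SVP and PBE0-D3(BJ)/def2-TZVP give?

Before any energy, I fix the convention: read every energy as electronic energy at B3LYP-D3(BJ)/def2-SVP in the gas phase unless the sentence names something else, and every barrier as measured from the reactant at its lowest located minimum. The geometry's own level comes first, and the step carries a barrier of 32.9 kcal/mol at B3LYP-D3(BJ)/def2-SVP in the gas phase, in electronic energy, above the reactant at its lowest located minimum. Next comes a single point with a new functional on the same basis set, and the step carries a barrier of 39.1 kcal/mol at PBE0-D3(BJ)/def2-SVP//B3LYP-D3(BJ)/def2-SVP in the gas phase, in electronic energy, above the reactant at its lowest located minimum. The last single point keeps that functional on a new basis set, and there I have a barrier of 38.7 kcal/mol at PBE0-D3(BJ)/def2-TZVP//B3LYP-D3(BJ)/def2-SVP in the gas phase, in electronic energy, above the reactant at its lowest located minimum.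

What about the end of the path, with the alkyne and the furan apart? The geometry's own level has a 17.7 kcal/mol reaction energy at B3LYP-D3(BJ)/def2-SVP in the gas phase, in electronic energy, between the separate, relaxed molecules of the two sides. The first single point has a 26.5 kcal/mol reaction energy at PBE0-D3(BJ)/def2-SVP//B3LYP-D3(BJ)/def2-SVP in the gas phase, in electronic energy, between the separate, relaxed molecules of the two sides. The second has a 24.7 kcal/mol reaction energy at PBE0-D3(BJ)/def2-TZVP//B3LYP-D3(BJ)/def2-SVP in the gas phase, in electronic energy, between the separate, relaxed molecules of the two sides.

Back to the barrier, for the shifts, in the same order of levels. For the first single point, with B3LYP-D3(BJ)/def2-SVP as the reference, PBE0-D3(BJ)/def2-SVP//B3LYP-D3(BJ)/def2-SVP gives a barrier, counted from the reactant at its lowest located minimum, that is 6.2 kcal/mol higher, in electronic energy in the gas phase. For the second, with B3LYP-D3(BJ)/def2-SVP as the reference, PBE0-D3(BJ)/def2-TZVP//B3LYP-D3(BJ)/def2-SVP gives a barrier, counted from the reactant at its lowest located minimum, that is 5.8 kcal/mol higher, in electronic energy in the gas phase.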